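Question: the diazo compound `C[C:3](C#N)=[N+:9]=[N-:7]` and the chloroalkyne `Cl[C:8]#[CH:4]` can join in two orientations; describe both ring closures and give the computed verdict between them.

Which end of the alkyne goes to the carbon end of the diazo unit, and does the calculation tell the two orientations apart?

Begin with the structures. In the diazo compound, C3 carries a methyl group and a cyano group and is tied to N9, which in turn is tied to the terminal nitrogen N7. As drawn, N9 holds the positive formal charge and N7 the negative one. The alkyne has two different ends. C8 carries the chlorine atom, and C4 carries a hydrogen atom. The three-atom unit C3, N9, N7 can bridge the two alkyne carbons, and the reacting atoms form a ring of five atoms at either transition state.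

The fork lies in the pairing of the ends. On the substituted carbon at nitrogen path, written `C[C:3](C#N)=[N+:9]=[N-:7].Cl[C:8]#[CH:4]>>C[C@@:3]1(C#N)[N:9]=[N:7][C:8](Cl)=[CH:4]1`, the new bonds are C3-C4 and N7-C8, and the product is `C[C@]1(C#N)C=C(Cl)N=N1`, with the chlorine-bearing carbon next to nitrogen. On the substituted carbon at carbon path, written `C[C:3](C#N)=[N+:9]=[N-:7].Cl[C:8]#[CH:4]>>C[C@:3]1(C#N)[N:9]=[N:7][CH:4]=[C:8]1Cl`, the new bonds are C3-C8 and N7-C4, and the product is `C[C@]1(C#N)N=NC=C1Cl`, with the chlorine-bearing carbon next to the carbon that holds the methyl and cyano groups. Either way two bonds form and none breaks, and each product is a five-membered ring with a nitrogen-nitrogen double bond and a carbon-carbon double bond.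

Three questions are open. How far have the new bonds come at each saddle point? How is charge spread over the alkyne carbons there? How high is each barrier?

On terms, by bond order is meant the Wiberg bond order in the IAO basis, by charge the IAO charge, at B3LYP-D3(BJ)/def2-SVP. Take the substituted carbon at nitrogen path to begin with: C3-C4 has made 28% of its change in bond order at the transition state of the substituted carbon at nitrogen path, and N7-C8 has made 23% of its change in bond order. The alkyne carbons at that saddle point appear as C4 with a charge of -0.24 e and C8 with a charge of -0.13 e.

Now the substituted carbon at carbon path: C3-C8 has made 27% of its change in bond order at the transition state of the substituted carbon at carbon path, and N7-C4 has made 24% of its change in bond order. Its alkyne carbons appear as C4 with a charge of -0.24 e and C8 with a charge of -0.12 e.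

As for the position of the saddle points along the way, the transition state is early in both paths. On the diazo side, the two paths are about the same in the charge on C3 and the charge on N7, all at the transition state.

Now the energies. By convention, energies are given in electronic energy at ωB97M-V/def2-TZVP//B3LYP-D3(BJ)/def2-SVP in the gas phase, unless something else is named, and a barrier is counted from the separated molecules. The calculation finds that the barrier in electronic energy above the separated molecules at ωB97M-V/def2-TZVP//B3LYP-D3(BJ)/def2-SVP in the gas phase on the substituted carbon at carbon path, 16.7 kcal/mol, and that on the substituted carbon at nitrogen path, 17.2 kcal/mol, are about the same. What about the energy of the ring products relative to the starting molecules? Here the reaction energy in electronic energy between the separate, relaxed molecules of the two sides at ωB97M-V/def2-TZVP//B3LYP-D3(BJ)/def2-SVP in the gas phase on the substituted carbon at carbon path, -56.3 kcal/mol, and that on the substituted carbon at nitrogen path, -56.7 kcal/mol, are about the same.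

The geometries were optimised with a different functional, and its own energies can be set beside these. There the barrier in electronic energy above the separated molecules at B3LYP-D3(BJ)/def2-SVP in the gas phase on the substituted carbon at carbon path, 13.0 kcal/mol, is lower than that on the substituted carbon at nitrogen path, 14.3 kcal/mol.

The verdict comes in two statements. On the gap, the barrier in electronic energy above the separated molecules at ωB97M-V/def2-TZVP//B3LYP-D3(BJ)/def2-SVP in the gas phase of the substituted carbon at nitrogen path and that of the substituted carbon at carbon path lie 0.5 kcal/mol apart, which counts as about the same. On the choice between the orientations, the substituted carbon at carbon path and the substituted carbon at nitrogen path lie too close to name a winner.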